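`C[C@@H:5]1[N:4](O)[C:9](=O)[C@H:3]1N`

Two ring bonds break in this reaction, C3-C9 and C5-N4, and the question that opens an estimate is simple: which other reactions change these same bonds? Before turning to them, the case itself has to be read off its drawing.

The reactant `C[C@H:5]1[C@H:3](N)[C:9](=O)[N:4]1O` is a four-membered ring built from C3, C5, N4 and C9. C9 bears the doubly bonded oxygen, N4 a hydroxyl group, C3 an amino group and C5 a methyl group. With labels the whole change is `C[C@@H:5]1[N:4](O)[C:9](=O)[C@H:3]1N>>C/[CH:5]=[CH:3]/N.O=[C:9]=[N:4]O`. When C3-C9 breaks and C5-N4 breaks, the ring falls into two fragments. In one of them, `C/[CH:5]=[CH:3]/N`, C3-C5 rises to a double bond; in the other, `O=[C:9]=[N:4]O`, N4-C9 rises to a double bond. The four labelled atoms are also the reacting atoms, and they form a ring of four atoms at the transition state.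

What do the members share? The members of the class share this much: C3-C9 and C5-N4 break, and C3-C5 and N4-C9 change their bond order, from one reactant molecule, in the RGD1 data set, computed anew at B3LYP-D3(BJ)/def2-SVP. Nothing else is shared by rule. The numbers of the class are counted over the 40 reactions of this class from the RGD1 data set that we have computed anew, each with a path of our own that joins its two ends.

An energy is now needed, and its convention comes with it: what follows is electronic energy at ωB97M-V/def2-TZVP on geometries from B3LYP-D3(BJ)/def2-SVP in the gas phase wherever nothing else is named, with each barrier counted from the minimum at the reactant end of the path. Counted in this way, the collection has a median barrier of the class of 51.0 kcal/mol in electronic energy above the minimum at the reactant end of the path. That median is the anchor; it is a statistic of the collection and is not this reaction's barrier. Toward one end of the spread stands a 10th-percentile barrier of the class of 37.8 kcal/mol. The same reactions give a median reaction energy of the class of 22.0 kcal/mol in electronic energy.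

How high does the card place the barrier of the present ring opening, and how did that value compare with the calculation? For this case, the class card's estimate of 51.8 kcal/mol for the barrier in electronic energy above the minimum at the reactant end of the path at ωB97M-V/def2-TZVP//B3LYP-D3(BJ)/def2-SVP in the gas phase, made without this reaction, came out 6.8 kcal/mol too high. How reliable is such a value over the whole collection? The count returns a mean absolute error of 11.5 kcal/mol for the card's own estimate of the barrier in electronic energy (the median of the other members), each member left out in turn.

The reaction's own path supplies the reference against which the estimate was judged. The saddle point lies at a barrier of 45.0 kcal/mol in electronic energy above the minimum at the reactant end of the path at ωB97M-V/def2-TZVP//B3LYP-D3(BJ)/def2-SVP in the gas phase. The two fragments are reached with a reaction energy of 20.9 kcal/mol in electronic energy between the minima at the two ends of the path at ωB97M-V/def2-TZVP//B3LYP-D3(BJ)/def2-SVP in the gas phase. As to where the saddle point stands along the path, the transition state is central.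

The lengths of the two breaking bonds remain. How stretched are they at the saddle points of the collection? For one bond the card records a 10th-percentile C3-C9 length of 1.69 Å at the transition states of the class. For the other it records a median C5-N4 length of 2.20 Å and a 10th-percentile C5-N4 length of 1.61 Å. From such values the card also makes an estimate for the present ring. On C3-C9, the class card's estimate of 1.89 Å for C3-C9 at the transition state, made without this reaction, came out 0.13 Å too long. On C5-N4, the class card's estimate of 2.14 Å for C5-N4 at the transition state, made without this reaction, came out 0.35 Å too short. The optimised saddle point itself has 1.76 Å for C3-C9 and 2.49 Å for C5-N4 at the transition state. Which of the two bonds has gone further toward breaking there? A word on progress needs its own convention: bond orders are Wiberg bond orders in the IAO basis, at B3LYP-D3(BJ)/def2-SVP. By that count, at the transition state, C5-N4 is further along than C3-C9.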